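In the methoxy member, `CO[c:8]1o[cH:6][cH:7][cH:4]1`, the group sits on C8, the ring carbon bonded to the ring oxygen and to C4. In the chloro member, `Cl[c:8]1o[cH:6][cH:7][cH:4]1`, chlorine takes that position. C6, the other ring carbon bonded to the ring oxygen, carries hydrogen. The aldehyde `FC(F)C[CH:1]=[O:9]` is common to both reactions: its carbonyl is C1-O9, and a difluoromethyl group stands on the carbon next to C1. The step is drawn as `CO[c:8]1o[cH:6][cH:7][cH:4]1.FC(F)C[CH:1]=[O:9]>>CO[C@:8]12O[C@H:6]([CH:7]=[CH:4]1)[O:9][C@H:1]2CC(F)F`. C8-C1 forms and C6-O9 forms in it, while C1-O9 drops to a single bond and C4-C7 rises to a double bond. The varied group stands directly on C8, an atom that gains a bond.

The forecaster reasoned that the furan ring would act as the diene and the aldehyde as an electron-poor two-atom partner. It reasoned that a donor on the ring would tighten the interaction between the two and lower the barrier. The forecaster expected the methoxy group to push electron density onto C8 and to ease the attack of C8 on C1, mistaking C8 for the nucleophilic end of the diene, which in the methoxy member is the far carbon, C6. The forecaster expected the chloro group to leave the furan less nucleophilic and to give C8 no noticeable help. The forecaster concluded that the methoxy member would have the lower barrier and that electronic donation would set the size of the gap.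

Unless something else is named, an energy here is an electronic energy at ωB97M-V/def2-TZVP on geometries from B3LYP-D3(BJ)/def2-SVP in the gas phase and a barrier is counted from the separated molecules. Each member's transition state is the exo one; the endo paths are not compared here. The blind forecast that the methoxy member would have the lower barrier does not hold: the barrier in electronic energy above the separated molecules at ωB97M-V/def2-TZVP//B3LYP-D3(BJ)/def2-SVP in the gas phase for the methoxy member, 24.6 kcal/mol, is higher than that for the chloro member, 22.7 kcal/mol. On the size of the gap, the blind forecast of 3.0 kcal/mol for the gap by which the methoxy member would lie below the other, both barriers taken in electronic energy above the separated molecules at ωB97M-V/def2-TZVP//B3LYP-D3(BJ)/def2-SVP in the gas phase, came out 4.9 kcal/mol too large. With chloro in place of methoxy on C8, the barrier in electronic energy above the separated molecules at ωB97M-V/def2-TZVP//B3LYP-D3(BJ)/def2-SVP in the gas phase of the chloro member lies 1.9 kcal/mol below that of the methoxy member.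

The transition states come next. Bond orders are Wiberg bond orders in the IAO basis and charges are IAO charges, at B3LYP-D3(BJ)/def2-SVP. The inspection starts at the atom that bears the varied group, where the charge on C8 at the transition state of the chloro member, 0.13 e, is more negative than that at the transition state of the methoxy member, 0.34 e. For the two forming bonds, C8-C1 is further along than C6-O9 at the transition state of the methoxy member. The two members are about the same in the share of its change in bond order that C8-C1 has made, the share of its change in bond order that C6-O9 has made, the charge on C6, the charge on C1 and the charge on O9, all at the transition state. On the position along the path, the transition state is central in both members. At the end of the step, the reaction energy in electronic energy between the separate, relaxed molecules of the two sides at ωB97M-V/def2-TZVP//B3LYP-D3(BJ)/def2-SVP in the gas phase for the methoxy member, -4.8 kcal/mol, is lower than that for the chloro member, -3.5 kcal/mol. A second pair of barriers closes the comparison: the barrier in electronic energy above the separated molecules at B3LYP-D3(BJ)/def2-SVP in the gas phase for the methoxy member, 21.3 kcal/mol, and that for the chloro member, 20.8 kcal/mol, are about the same.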